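`COC(=O)[C:1](C)=[N+:3]=[N-:6].C1[CH:4]=[CH:5]1`

Let us draw the ring in which the bonds change: C1, N3, N6, C5, C4, five atoms in all. Three of them come from `COC(=O)[C:1](C)=[N+:3]=[N-:6]`, where C1 carries a methyl group and the ester group, N3 bears the formal positive charge and N6 the negative one. The other two are the doubly bonded carbons of `C1[CH:4]=[CH:5]1`. Two bonds form in this step, C1-C4 as a new bond and N6-C5 as a new bond. C4-C5 drops to a single bond, and so does C1-N3. What we get is `COC(=O)[C@:1]1(C)[N:3]=[N:6][C@@H:5]2C[C@H:4]12`, in which the small carbon ring is kept and shares an edge with the new ring.

Now somebody asks for the barrier. How high is it, and in which kind of energy do we quote it? One saddle point, several honest numbers. We fix a convention before anything goes on the board: the level is ωB97M-V/def2-TZVP//B3LYP-D3(BJ)/def2-SVP in the gas phase and the energies are given in electronic energy, unless something else is named; a barrier is counted from the separated molecules.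

In that convention the calculation finds a 10.5 kcal/mol barrier in electronic energy above the separated molecules at ωB97M-V/def2-TZVP//B3LYP-D3(BJ)/def2-SVP in the gas phase. This is the bare starting figure, and we now walk away from it one correction at a time.

What do the vibrations do at their zero-point level? Here going from electronic energy to electronic energy with zero-point energy at B3LYP-D3(BJ)/def2-SVP in the gas phase raises the barrier, counted from the separated molecules, by 1.3 kcal/mol. With thermal terms the next entry on the board is an 11.0 kcal/mol barrier in enthalpy above the separated molecules at ωB97M-V/def2-TZVP//B3LYP-D3(BJ)/def2-SVP in the gas phase.

Then comes the quantity that a rate constant actually feels. The free energy of activation is the difference in Gibbs energy between the transition state and the chosen reference state, at a stated temperature and standard state. For our step, going from electronic energy to free energy (harmonic, 1 atm) at B3LYP-D3(BJ)/def2-SVP in the gas phase raises the barrier, counted from the separated molecules, by 14.0 kcal/mol. We write beside it a 24.5 kcal/mol barrier in free energy (harmonic, 1 atm) above the separated molecules at ωB97M-V/def2-TZVP//B3LYP-D3(BJ)/def2-SVP in the gas phase.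

How does the figure respond to the way the soft vibrations are handled? Treating them after Grimme, the computed value is a 24.4 kcal/mol barrier in free energy (low modes after Grimme, 1 atm) above the separated molecules at ωB97M-V/def2-TZVP//B3LYP-D3(BJ)/def2-SVP in the gas phase.

One choice is left, the standard state. What does the change of concentration convention do? With harmonic modes throughout we note a 22.6 kcal/mol barrier in free energy (harmonic, 1 M) above the separated molecules at ωB97M-V/def2-TZVP//B3LYP-D3(BJ)/def2-SVP in the gas phase. With both choices made, the last line on the board is a 22.5 kcal/mol barrier in free energy (low modes after Grimme, 1 M) above the separated molecules at ωB97M-V/def2-TZVP//B3LYP-D3(BJ)/def2-SVP in the gas phase.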